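What happens to the three-membered ring in this step, and how high is its barrier?

Start with the groups around the reacting atoms in `C[C:2]1(C)[N:6]([CH3:7])[C@@H:3]1C>>C[C:2](C)=[N:6][CH:3](C)[CH3:7]`: N6 bears the methyl group C7, C2 bears two methyl groups, and C3 bears one methyl group and one hydrogen. A carbon-carbon bond forms, a carbon-carbon bond breaks, a carbon-nitrogen bond breaks and a carbon-nitrogen single bond becomes a double bond: this pattern the step shares with the other members of its class, steps that start from one molecule, all from two public data sets, all recomputed at one level. The class takes in which changing bonds share an atom and leaves out all else in a structure; in size the members go up to 10 non-hydrogen atoms.

The reactant is an aziridine, a saturated three-membered ring of C2, C3 and N6. Reactant and product hold the same atoms, six carbons and one nitrogen, so the step is an isomerisation, and no atom carries a formal charge on either side. Two bonds break and one forms. C3-C2 breaks, and the ring opens. N6-C7 breaks, and the methyl group C7 leaves nitrogen. C3-C7 forms, and that group is now bound to carbon. N6-C2 rises to a double bond. The product is an open-chain imine in which N6 bears no methyl group and links the double-bonded C2 to C3, and C3 bears two methyl groups and its hydrogen. At the saddle point the reacting atoms C2, C3, C7 and N6 form a ring of four atoms.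

The two barriers told here count from the minimum at the reactant end of the path; in this class one molecule passes through the saddle point; all at B3LYP-D3(BJ)/def2-SVP in the gas phase, the geometries and harmonic frequencies too. No vibration is ever at rest; what all of them keep at absolute zero is the zero-point energy, and its change enters the barrier. This step has an electronic barrier of 93.6 kcal/mol; with zero-point energy it stands at 91.3 kcal/mol: a correction of -2.3 kcal/mol. 151 steps of the class are counted: their median correction is -3.2 kcal/mol, and four of five run from -4.2 kcal/mol to -2.4 kcal/mol; this step's correction lies over that range. Taking 3.2 kcal/mol off the electronic barrier of each of these steps gave the one with zero-point energy to within 1.0 kcal/mol in at least four cases in five: the margin to keep. What the median correction gives here, 90.4 kcal/mol, misses the computed 91.3 kcal/mol by 0.9 kcal/mol: inside the margin; the margin is the longer of that range's two sides from the median, so a step beyond the end nearer the median can still lie inside it.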